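`C/[C:1]([CH3:8])=[CH:2]/[CH:5]=[N:3]/C1CC1>>C[C:1](=[CH2:8])/[CH:2]=[CH:5]\[NH:3]C1CC1`

`C/[C:1]([CH3:8])=[CH:2]/[CH:5]=[N:3]/c1ccc(C(F)(F)F)cc1>>C[C:1](=[CH2:8])/[CH:2]=[CH:5]\[NH:3]c1ccc(C(F)(F)F)cc1`

Each of the two reactions drawn here, read from left to right, is a [1,5] sigmatropic shift of hydrogen from a methyl group, cis to the imine carbon and facing the lone pair of nitrogen, to the nitrogen of a 1-azadiene, giving a dienamine.

The single change between the two structures is the group on N3: the cyclopropyl member carries a cyclopropyl ring there, and the 4-(trifluoromethyl)phenyl member carries a phenyl ring with a trifluoromethyl group at the ring position opposite the nitrogen. The cyclopropyl ring has three carbon atoms and the phenyl ring has six. The rest of the skeleton is identical in the two starting molecules.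

Each starting molecule is a conjugated imine: N3 is double-bonded to C5, C5 is joined to C2, and C2 is double-bonded to C1. C1 carries two methyl groups, and the carbon of one of them, C8, holds the hydrogen H8 that shifts. In both reactions the bond H8-N3 forms and the bond H8-C8 breaks. In the same step C8-C1 rises to a double bond, C1-C2 drops to a single bond, C2-C5 rises to a double bond and C5-N3 drops to a single bond. The changed group is bonded directly to N3, the atom that takes up H8. Each product is a dienamine whose nitrogen N3 bears its cyclopropyl or 4-(trifluoromethyl)phenyl group along with the former H8, and whose C1 keeps one methyl group next to the methylene end C8.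

A barrier means, for both members, the height above the reactant at its lowest located minimum; a gap is called only where it is larger than 1.0 kcal/mol; one set of geometries, from B3LYP-D3(BJ)/def2-SVP, serves both kinds of energy, and the harmonic frequencies come from there too; all barriers here come from one level, B3LYP-D3(BJ)/def2-SVP, in the gas phase; 298.15 K and 1 atm, ideal gas, are the conditions of the free energies.

The barriers in electronic energy are 28.6 kcal/mol for the cyclopropyl member and 25.0 kcal/mol for the 4-(trifluoromethyl)phenyl member; between the two lies a gap of 3.6 kcal/mol, the 4-(trifluoromethyl)phenyl member being the lower.

The cyclopropyl member's barrier stands at 26.4 kcal/mol and the 4-(trifluoromethyl)phenyl member's at 22.8 kcal/mol in free energy, a gap of 3.6 kcal/mol with the 4-(trifluoromethyl)phenyl member as the lower.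

With the change of the kind of energy the cyclopropyl member's barrier moves by -2.2 kcal/mol and the 4-(trifluoromethyl)phenyl member's by -2.2 kcal/mol: taken as the 4-(trifluoromethyl)phenyl member's barrier less the cyclopropyl member's, the gap is -3.6 kcal/mol before the change and after, no move to the tenth.

Over 59 counted pairs, made of 47 reactions of this class, the sizes of the moves have these medians: 1.9 kcal/mol for a barrier, 0.4 kcal/mol for a gap; for eight of ten gaps the move is 0.9 kcal/mol or less; 44 of the pairs have a gap that is called in electronic energy: in free energy the order is kept in 44 of these, turned round in none and too close to call in none; this pair is among those counted.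

As for a further pair of this class, the gap in free energy is estimated as the gap in electronic energy, plus or minus 0.9 kcal/mol in eight cases of ten; against a gap's 0.4 kcal/mol, a barrier's own median move is 1.9 kcal/mol: twice as much or more; none of these numbers says how accurate the harmonic treatment is.

This pair's own move of the gap, 0.0 kcal/mol, lies within the 0.9 kcal/mol of eight in ten; the 4-(trifluoromethyl)phenyl member has the lower barrier in electronic energy and in free energy alike: the order holds.

How often such an estimate holds was counted on some computed cases of the class; for further cases it may hold less often.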